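Notes to self on one step. The forecaster could see the structures, the list of bonds that change, the level and the medium. It could see none of the calculated numbers: no energy, no distance, no bond order. Start where it started, with the drawing: `CS[C@@]1(C)C[C@@H:9]2[N:7]=[N:3][C@@:1]1(C)[N:2]=[N:6]2>>CS[C@@]1(C)C[CH:9]=[N:7][N:3]=[C:1]1C.[N:6]#[N:2]`.

The step drawn here, read from left to right, is a retro-Diels-Alder loss of dinitrogen from the bicyclic adduct of an azine and an alkene.

Read the left side first. C1 and C9 are the two bridgeheads, and three bridges join them: N2 and N6 with their double bond, N3 and N7 with theirs, and a two-carbon bridge. That carbon bridge is a methylene next to C9 and, next to C1, a carbon that bears a methyl group and a methylthio group. C1 itself carries a methyl group and C9 a hydrogen, so the two bridgeheads are not alike.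

Now the right side. Count the nitrogens: four on the left, two leave, two stay. C1-N2 and N6-C9 break, and each of these joins a bridgehead to the same bridge, the one that departs as dinitrogen. C1-N3 rises to a double bond, C9-N7 rises to a double bond, N2-N6 rises to a triple bond, and N7-N3 drops to a single bond. What stays behind is a single ring that keeps the carbon bridge and holds C9, N7, N3 and C1 in a row. The methylene and the methylthio carbon appear in no bond on the list.

From there the forecaster reasoned toward a barrier. It reasoned that a tightly bridged skeleton collapsing to a conjugated azine and dinitrogen would have a strong driving force. The forecaster concluded that the extrusion should be easy, and it guessed a figure for the barrier. It expected an early transition state with both breaking bonds still short of cleavage. The forecaster argued that the two ends should differ. It reasoned that the more substituted C1 should carry partial positive character better than C9. C1-N2 should therefore stretch further than N6-C9. The forecaster guessed a length for each of the two bonds, with C1-N2 the longer.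

Three questions for the calculation, then: how high is the climb, what do the two breaking bonds look like at the top, and where on the path does the top lie?

The height comes first. The level is ωB97M-V/def2-TZVP//B3LYP-D3(BJ)/def2-SVP in the gas phase and the energies are given in free energy (low modes after Grimme, 1 M), unless something else is named; a barrier is counted from the minimum at the reactant end of the path. For this step the calculation gives a 9.9 kcal/mol barrier in free energy (low modes after Grimme, 1 M) above the minimum at the reactant end of the path at ωB97M-V/def2-TZVP//B3LYP-D3(BJ)/def2-SVP in the gas phase. The blind forecast of 12.0 kcal/mol for the barrier in free energy (low modes after Grimme, 1 M) above the minimum at the reactant end of the path at ωB97M-V/def2-TZVP//B3LYP-D3(BJ)/def2-SVP in the gas phase was 2.1 kcal/mol too high. The whole step comes with a reaction energy in free energy (low modes after Grimme, 1 M) between the minima at the two ends of the path at ωB97M-V/def2-TZVP//B3LYP-D3(BJ)/def2-SVP in the gas phase that comes to -45.1 kcal/mol.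

On to the geometry. Start at C1: the calculation has a C1-N2 distance of 1.49 Å at the reactant end of the path and a C1-N2 distance of 1.82 Å at the transition state. The forecast of 2.05 Å for C1-N2 was 0.23 Å too long. At the other bridgehead the path runs from an N6-C9 distance of 1.48 Å at the reactant end of the path to an N6-C9 distance of 1.80 Å at the transition state. The forecast of 1.90 Å for N6-C9 was 0.10 Å too long, which counts as a hit. Side by side, C1-N2 at the transition state, 1.82 Å, and N6-C9, 1.80 Å, are about the same.

How far along is each bond, then? Bond orders are Wiberg bond orders in the IAO basis and charges are IAO charges, at B3LYP-D3(BJ)/def2-SVP. The bond order of C1-N2 at the transition state, 0.55, and that of N6-C9, 0.57, are about the same. C1-N2 has covered 42% of the way to its product bond order at the transition state, and N6-C9 has covered 41% of the way to its product bond order. The two breaking bonds have made 42% of their change in bond order on average. The departing pair of nitrogens shows an N2-N6 bond order of 2.34. In the ring that stays, the calculation has a C1-N3 bond order of 1.25, a C9-N7 bond order of 1.27 and an N7-N3 bond order of 1.55. Along the path C1-N2 and N6-C9 change together, and the path runs in one stage. As to position, the blind forecast that the transition state would be early does not hold: the saddle point is central.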